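`FC(F)[C:5]#[N+:6][S-:7].C[C:2](c1cccnc1)=[CH2:8]`

Notes to self on one saddle point and its many barriers. C5 carries the difluoromethyl group and is drawn triple-bonded to N6, and N6 holds S7, the atom with the formal negative charge. On the other partner, C2 carries a methyl group and a pyridine ring, while C8 is a plain methylene end. The reaction as drawn: `FC(F)[C:5]#[N+:6][S-:7].C[C:2](c1cccnc1)=[CH2:8]>>C[C@@:2]1(c2cccnc2)[C:5](C(F)F)=[N:6][S:7][CH2:8]1`.

The step drawn here, read from left to right, is a 1,3-dipolar cycloaddition of a nitrile sulfide to an alkene. The two new bonds are C5-C2 and S7-C8, C2-C8 drops to a single bond, and C5-N6 drops from a triple to a double bond.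

The forecaster reasoned that this dipole is reactive, with a small gap to ordinary alkenes. It thought that the difluoromethyl group should help by lowering the dipole's orbitals. The forecaster judged that the new fully substituted carbon at C2 and the lost conjugation with the pyridine ring should raise the barrier somewhat. The forecaster expected the alkene pi bond and the weak pi system of the dipole to give way to two sigma bonds. It reasoned that the weaker sulfur-carbon bond should leave less driving force than an all-carbon ring would.

Convention for everything below: energies are given in electronic energy at ωB97M-V/def2-TZVP//B3LYP-D3(BJ)/def2-SVP in the gas phase, unless something else is named, and a barrier is counted from the separated molecules. The starting figure for this saddle point is a barrier in electronic energy above the separated molecules at ωB97M-V/def2-TZVP//B3LYP-D3(BJ)/def2-SVP in the gas phase that comes to 5.9 kcal/mol. As for the height of the saddle point, the blind forecast of 15.0 kcal/mol for the barrier in electronic energy above the separated molecules at ωB97M-V/def2-TZVP//B3LYP-D3(BJ)/def2-SVP in the gas phase lies 9.1 kcal/mol over the calculated value.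

Now the thermal terms, one at a time. First stop on this ladder is a barrier in electronic energy with zero-point energy above the separated molecules at ωB97M-V/def2-TZVP//B3LYP-D3(BJ)/def2-SVP in the gas phase that comes to 7.0 kcal/mol. Then comes a barrier in enthalpy above the separated molecules at ωB97M-V/def2-TZVP//B3LYP-D3(BJ)/def2-SVP in the gas phase that comes to 6.6 kcal/mol. The step to free energy brings a barrier in free energy (harmonic, 1 atm) above the separated molecules at ωB97M-V/def2-TZVP//B3LYP-D3(BJ)/def2-SVP in the gas phase that comes to 20.5 kcal/mol.

The treatment of low modes after Grimme gives each vibration an entropy between that of a harmonic oscillator and that of a free rotor, closer to the rotor the softer the vibration, while zero-point energy and enthalpy stay harmonic. With that treatment the calculation has a barrier in free energy (low modes after Grimme, 1 atm) above the separated molecules at ωB97M-V/def2-TZVP//B3LYP-D3(BJ)/def2-SVP in the gas phase that comes to 21.1 kcal/mol.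

The standard state is the last switch. For the harmonic case the entry is a barrier in free energy (harmonic, 1 M) above the separated molecules at ωB97M-V/def2-TZVP//B3LYP-D3(BJ)/def2-SVP in the gas phase that comes to 18.7 kcal/mol. For the low-mode case it is a barrier in free energy (low modes after Grimme, 1 M) above the separated molecules at ωB97M-V/def2-TZVP//B3LYP-D3(BJ)/def2-SVP in the gas phase that comes to 19.2 kcal/mol.

Everything so far starts from the separated molecules. The other possible start is the complex that the two partners form. From there the calculation has a barrier in electronic energy above the complex of the two partners at ωB97M-V/def2-TZVP//B3LYP-D3(BJ)/def2-SVP in the gas phase that comes to 14.4 kcal/mol. The enthalpy entry from that start is a barrier in enthalpy above the complex of the two partners at ωB97M-V/def2-TZVP//B3LYP-D3(BJ)/def2-SVP in the gas phase that comes to 13.5 kcal/mol. The harmonic free-energy entry is a barrier in free energy (harmonic, 1 atm) above the complex of the two partners at ωB97M-V/def2-TZVP//B3LYP-D3(BJ)/def2-SVP in the gas phase that comes to 17.0 kcal/mol. The low-mode entry is a barrier in free energy (low modes after Grimme, 1 atm) above the complex of the two partners at ωB97M-V/def2-TZVP//B3LYP-D3(BJ)/def2-SVP in the gas phase that comes to 15.9 kcal/mol.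

Last, where the step leads. The path ends on a reaction energy of -46.7 kcal/mol in electronic energy between the minima at the two ends of the path at ωB97M-V/def2-TZVP//B3LYP-D3(BJ)/def2-SVP in the gas phase. The path also has a reaction energy of -35.2 kcal/mol in electronic energy between the minima at the two ends of the path at B3LYP-D3(BJ)/def2-SVP in the gas phase. The two sides show a reaction energy of -57.5 kcal/mol in electronic energy between the separate, relaxed molecules of the two sides at ωB97M-V/def2-TZVP//B3LYP-D3(BJ)/def2-SVP in the gas phase. The blind forecast of -42.0 kcal/mol for the reaction energy in electronic energy between the separate, relaxed molecules of the two sides at ωB97M-V/def2-TZVP//B3LYP-D3(BJ)/def2-SVP in the gas phase lies 15.5 kcal/mol over the calculated value.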